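At the reactant end of the path every bond stands as drawn on the left of this scheme: `N#CC[C:9]#[N+:5][N-:7][CH:8]=[CH2:4]>>N#CC[C:9]1=[N:5][N:7]=[CH:8][CH2:4]1`. As drawn, from left to right, this step is a 1,5-electrocyclisation of an N-vinyl nitrile imine.

I read the left side the way I read any substrate, atom by atom along the chain. C9 carries a methylene with a cyano group on it, and C9 is drawn with a triple bond to N5. N5 holds the formal plus charge and its neighbour N7 holds the formal minus charge. N7 in turn carries the vinyl group, C8 with its terminal methylene C4. That makes three nitrogens in the molecule, one in the cyano group and two in the middle of the chain.

Now the right side. The drawing has a five-membered ring with two nitrogens side by side, and it carries no formal charge. The cyano group and its methylene stay on C9, and no hydrogen changes place. C8 carries one hydrogen on both sides of the arrow. C4 is a methylene on both sides, at the end of the chain on the left and in the ring on the right. One bond forms: C9-C4, the new bond that closes the ring. N7-C8 rises to a double bond and C8-C4 drops to a single bond. C9-N5 is drawn triple on the left and double on the right.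

That much comes from the drawings, and the rest comes from the calculation. What follows is electronic energy at B3LYP-D3(BJ)/def2-SVP in the gas phase wherever nothing else is named, with each barrier counted from the minimum at the reactant end of the path. For the bonds, the bond orders are of Wiberg's kind, in the IAO basis and the charges are IAO charges. The path runs in one stage.

Where does the transition state lie? The transition state lies at 29% of the stretch of the path in which the bonds change. Judged by how far the bond change has come at the transition state, 25% (under 40% early, over 60% late), the transition state is early; the per cent of the stretch says where it lies on the way, which is another measure.

How high is the climb to it? The calculation finds a barrier of 17.2 kcal/mol in electronic energy above the minimum at the reactant end of the path at B3LYP-D3(BJ)/def2-SVP in the gas phase. Beside it stands a barrier of 13.1 kcal/mol in electronic energy above the minimum at the reactant end of the path at ωB97M-V/def2-TZVP//B3LYP-D3(BJ)/def2-SVP in the gas phase.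

How long is C9-C4 at the top of that climb? 29% into the stretch of the path in which the bonds change, the electronic energy at B3LYP-D3(BJ)/def2-SVP in the gas phase stands at 17.2 kcal/mol above the minimum at the reactant end of the path; C9-C4 is 2.40 Å long (bond order 0.33).

At what point on the way has C9-C4 made up half of its change? C9-C4 reaches half of its change at 48% of the stretch of the path in which the bonds change.

C9-C4 is again the bond to look at: 95% into the stretch of the path in which the bonds change, the electronic energy at B3LYP-D3(BJ)/def2-SVP in the gas phase stands at 24.6 kcal/mol below the minimum at the reactant end of the path; C9-C4 is 1.69 Å long (bond order 0.94). At 95% of that stretch the path is not yet at its end: the energy there lies 16.5 kcal/mol above the minimum at the product end of the path. The step has a reaction energy in electronic energy between the minima at the two ends of the path at B3LYP-D3(BJ)/def2-SVP in the gas phase that comes to -41.1 kcal/mol. With the geometries unchanged, a better level, ωB97M-V/def2-TZVP, gives this step a reaction energy of -53.5 kcal/mol.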